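`C[BH-:4](C)[N+:3](C1OCCO1)=[CH2:1]>>C[B:4](C)[N:3](C1OCCO1)[CH3:1]`

`CC(=O)OC[N+:3]([BH-:4](C)C)=[CH2:1]>>CC(=O)OC[N:3]([B:4](C)C)[CH3:1]`

The two reactions drawn here belong to one class: read from left to right, each is a hydride shift from boron to carbon in the Lewis adduct of a borane and an imine.

What stays the same in the 1,3-dioxolan-2-yl member and the acetoxymethyl member is the reacting core. Each starting molecule has a nitrogen, N3, joined by a double bond to a methylene end, C1, and by a single bond to a boron, B4. B4 carries two methyl groups and one hydrogen, H4. As drawn, N3 bears a formal plus charge and B4 a formal minus charge. In both reactions the new bond is H4-C1, and the bond that breaks is B4-H4. C1-N3 drops to a single bond.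

The third group on N3 is the one thing that is changed. In the 1,3-dioxolan-2-yl member it is a five-membered ring with two oxygens, and N3 is attached to the ring carbon that stands between them. In the acetoxymethyl member it is a methylene carbon that carries the single-bonded oxygen of an acetate ester. Either way the group sits directly on N3, the atom between C1 and B4, and no bond inside it forms or breaks.

Each product is a neutral molecule: N3 holds the unchanged group, a methyl group built from C1, and B4, which keeps its two methyl groups.

The zero of both barriers is the reactant at its lowest located minimum; which barrier is the lower is said only for gaps over 1.0 kcal/mol; each structure is optimised at B3LYP-D3(BJ)/def2-SVP, and the harmonic frequencies are computed on it at the same level; the level B3LYP-D3(BJ)/def2-SVP and the gas phase hold for every barrier here; a zero-point-corrected energy holds the electronic energy and the zero-point energy of the harmonic vibrations.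

The barriers in electronic energy are 24.8 kcal/mol for the 1,3-dioxolan-2-yl member and 25.4 kcal/mol for the acetoxymethyl member; the gap, 0.6 kcal/mol, is too close to call.

The 1,3-dioxolan-2-yl member comes to a barrier of 23.2 kcal/mol in the zero-point-corrected energy, the acetoxymethyl member to one of 24.4 kcal/mol; the gap is 1.2 kcal/mol, and the lower barrier is the 1,3-dioxolan-2-yl member's.

The barriers move by -1.6 kcal/mol for the 1,3-dioxolan-2-yl member and by -1.0 kcal/mol for the acetoxymethyl member between electronic energy and the zero-point-corrected energy; taken as the acetoxymethyl member's barrier less the 1,3-dioxolan-2-yl member's, the gap is +0.6 kcal/mol in electronic energy and +1.2 kcal/mol in the zero-point-corrected energy, a move of 0.6 kcal/mol.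

Over 115 counted pairs, made of 80 reactions of this class, the sizes of the moves have these medians: 1.3 kcal/mol for a barrier, 0.3 kcal/mol for a gap; for eight of ten gaps the move is 0.4 kcal/mol or less; where the gap is called in electronic energy, in 75 pairs, the order holds in the zero-point-corrected energy in 72, turns in none and is too close to call in 3; this pair is one of those counted.

Where a further pair of the class comes in, what the gap is in electronic energy serves as the estimate in the zero-point-corrected energy, and 0.4 kcal/mol is what eight of ten keep within; a barrier by itself moves by 1.3 kcal/mol in the median, at least twice as far as a gap (0.3 kcal/mol); these numbers are on the change of the kind of energy alone, not on how true the harmonic treatment is.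

For this pair the gap's move is 0.6 kcal/mol: beyond the 0.4 kcal/mol of eight in ten; and an order that cannot be called in electronic energy is called in the zero-point-corrected energy: the lower barrier is the 1,3-dioxolan-2-yl member's.

How often such an estimate holds was counted on some computed cases of the class; for further cases it may hold less often.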